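The bonds that have to be made and broken go by the atom labels of the reaction `ON[CH2:9][OH:7].O=[C:1]=[NH:4]>>ON[CH:9]=[O:7].O=[CH:1][NH2:4]`. Sorted by what happens to the bonds, this step stands with steps that start from two molecules, from a public data set, recomputed alike, in which likewise a carbon-hydrogen bond forms, a hydrogen-nitrogen bond forms, a carbon-hydrogen bond breaks, a hydrogen-oxygen bond breaks, a carbon-oxygen single bond becomes a double bond and a carbon-nitrogen double bond becomes a single bond. The sorting looks at the changing bonds and at which of them share an atom, at nothing beyond in the molecules; the members hold up to 8 non-hydrogen atoms. C1-H9 and N4-H7 form, while C9-H9 and O7-H7 break. The reactant `[OH:7][CH2:9]NO` has a central carbon, C9, that bears two hydrogens, H9 among them, the hydroxyl oxygen O7 with its hydrogen H7, and a nitrogen that itself carries one hydrogen and a hydroxyl group. Its partner `[NH:4]=[C:1]=O` is isocyanic acid: C1 stands between a doubly bonded oxygen and N4, and N4 bears one hydrogen and a double bond to C1. C9-O7 rises to a double bond, and N4-C1 drops to a single bond. At the saddle point the reacting atoms form a ring of six atoms. The products are `[O:7]=[CH:9]NO`, in which C9 is a formyl carbon bearing one hydrogen and the nitrogen, and formamide, `[NH2:4][CH:1]=O`, in which C1 now bears the former H9 and N4 bears two hydrogens, the former H7 among them. Barriers from the separated molecules, in electronic energy, in the gas phase, on geometries optimised at B3LYP-D3(BJ)/def2-SVP. +12.4 kcal/mol: by so much this step's barrier moves from B3LYP-D3(BJ)/def2-SVP, 28.4 kcal/mol, to ωB97M-V/def2-TZVP, 40.8 kcal/mol. The 31 steps of its class computed alike show +10.7 kcal/mol in the median for that change, eight of ten between +9.0 kcal/mol and +11.2 kcal/mol: this step lies over the upper end of that span. Take the barrier at B3LYP-D3(BJ)/def2-SVP of a next step computed alike and add the median of its class; the barrier at ωB97M-V/def2-TZVP should lie within 1.7 kcal/mol of that: the sum lay that near in eight of ten or more of the steps counted. Taken as it is, this step's barrier at B3LYP-D3(BJ)/def2-SVP misses the one at ωB97M-V/def2-TZVP by 12.4 kcal/mol; once the median is added the distance is 1.7 kcal/mol (the sum: 39.1 kcal/mol): within the allowance; the allowance is the greater distance from the median to an end of the span, so a step past the end nearer the median may still lie within it. This step is itself among the 31 steps counted.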